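We start from the groups around the reacting atoms in `COC(=O)O[C:6](/[CH:1]=[CH:2]/CCC[CH:8]=[CH2:4])=[CH2:3]>>COC(=O)O[C:6]1=[CH:1][C@@H:2]2CCC[C@@H:8]2[CH2:4][CH2:3]1`. C6 carries the oxygen of the methyl carbonate group and is joined to C1 and to the methylene end C3. C2 carries a chain of three methylene groups, and that chain ends at C8, whose double-bond partner is the methylene end C4.

The step drawn here, read from left to right, is an intramolecular Diels-Alder reaction.

Two bonds form, C2-C8 and C3-C4. C1-C6 rises to a double bond, while C2-C1, C6-C3 and C8-C4 each drop to a single bond. The product has a six-membered ring holding C1, C2, C3, C4, C6 and C8, and a five-membered ring fused to it at C2 and C8. The carbonate group stays on C6. At the saddle point, the ring fusion at C2-C8 is cis.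

The saddle point and the minima on both sides are optimised at B3LYP-D3(BJ)/def2-SVP, and every other level enters as a single point on those geometries. How high is this saddle point above the reactant? What does each of the other levels give for it? And what does the reaction energy come to at each?

The level is B3LYP-D3(BJ)/def2-SVP in the gas phase and the energies are given in electronic energy, unless something else is named; a barrier is counted from the reactant at its lowest located minimum. For the optimised saddle point, the calculation gives a barrier of 20.3 kcal/mol in electronic energy above the reactant at its lowest located minimum at B3LYP-D3(BJ)/def2-SVP in the gas phase.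

Now we keep the geometries and take the other levels one name at a time. The first single point brings a barrier of 27.2 kcal/mol in electronic energy above the reactant at its lowest located minimum at B3LYP/6-31G(d)//B3LYP-D3(BJ)/def2-SVP in the gas phase. Next on the board we write a barrier of 22.4 kcal/mol in electronic energy above the reactant at its lowest located minimum at M06-2X/6-31G(d)//B3LYP-D3(BJ)/def2-SVP in the gas phase. Two names on our list differ in the basis set alone. One of this pair gives a barrier of 25.8 kcal/mol in electronic energy above the reactant at its lowest located minimum at ωB97X-D/6-311+G(d,p)//B3LYP-D3(BJ)/def2-SVP in the gas phase. The other gives a barrier of 26.6 kcal/mol in electronic energy above the reactant at its lowest located minimum at ωB97X-D/def2-TZVP//B3LYP-D3(BJ)/def2-SVP in the gas phase. The last entry is a barrier of 25.3 kcal/mol in electronic energy above the reactant at its lowest located minimum at ωB97M-V/def2-TZVP//B3LYP-D3(BJ)/def2-SVP in the gas phase.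

Now the reaction energies, with the levels in the same order. For the optimised structures themselves we write down a -37.3 kcal/mol reaction energy in electronic energy between the separate, relaxed molecules of the two sides at B3LYP-D3(BJ)/def2-SVP in the gas phase. The first single point brings a -32.1 kcal/mol reaction energy in electronic energy between the separate, relaxed molecules of the two sides at B3LYP/6-31G(d)//B3LYP-D3(BJ)/def2-SVP in the gas phase. Next comes a -43.3 kcal/mol reaction energy in electronic energy between the separate, relaxed molecules of the two sides at M06-2X/6-31G(d)//B3LYP-D3(BJ)/def2-SVP in the gas phase. The pair on our list gives a -41.5 kcal/mol reaction energy in electronic energy between the separate, relaxed molecules of the two sides at ωB97X-D/6-311+G(d,p)//B3LYP-D3(BJ)/def2-SVP in the gas phase, and then a -40.4 kcal/mol reaction energy in electronic energy between the separate, relaxed molecules of the two sides at ωB97X-D/def2-TZVP//B3LYP-D3(BJ)/def2-SVP in the gas phase. The last entry is a -40.8 kcal/mol reaction energy in electronic energy between the separate, relaxed molecules of the two sides at ωB97M-V/def2-TZVP//B3LYP-D3(BJ)/def2-SVP in the gas phase.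

We return to the barrier and set each level against the level of the geometry, keeping the same order. For the first single point, in electronic energy in the gas phase, the change from B3LYP-D3(BJ)/def2-SVP to B3LYP/6-31G(d)//B3LYP-D3(BJ)/def2-SVP raises the barrier, counted from the reactant at its lowest located minimum, by 6.9 kcal/mol. Next, in electronic energy in the gas phase, the change from B3LYP-D3(BJ)/def2-SVP to M06-2X/6-31G(d)//B3LYP-D3(BJ)/def2-SVP raises the barrier, counted from the reactant at its lowest located minimum, by 2.0 kcal/mol. Then, in electronic energy in the gas phase, the change from B3LYP-D3(BJ)/def2-SVP to ωB97X-D/6-311+G(d,p)//B3LYP-D3(BJ)/def2-SVP raises the barrier, counted from the reactant at its lowest located minimum, by 5.5 kcal/mol. For the other member of the pair, in electronic energy in the gas phase, the change from B3LYP-D3(BJ)/def2-SVP to ωB97X-D/def2-TZVP//B3LYP-D3(BJ)/def2-SVP raises the barrier, counted from the reactant at its lowest located minimum, by 6.3 kcal/mol. Finally, in electronic energy in the gas phase, the change from B3LYP-D3(BJ)/def2-SVP to ωB97M-V/def2-TZVP//B3LYP-D3(BJ)/def2-SVP raises the barrier, counted from the reactant at its lowest located minimum, by 5.0 kcal/mol.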